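Look first at the groups on the reacting atoms in `CC[C:3](CC)=[C:4]=O.[CH:7]#[CH:6]>>CC[C:3]1(CC)[C:4](=O)[CH:7]=[CH:6]1`. Two ethyl groups sit on C3 of the ketene `CC[C:3](=[C:4]=O)CC`, and its neighbour C4 bears the oxygen and nothing else. The partner is the alkyne `[CH:7]#[CH:6]`, where C6 and C7 each carry one hydrogen and share the triple bond. As drawn, from left to right, this step is a [2+2] cycloaddition of a ketene with an alkyne to a cyclobutenone.

Which atoms meet? Follow the labels, and you will find two new connections. C3-C6 forms, joining the carbon with the two ethyl groups to one alkyne carbon. C4-C7 forms, joining the carbon with the oxygen to the other alkyne carbon. As drawn, C6 and C7 are alike, each with its hydrogen and with no further group.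

What happens to the bonds already there? The ketene has two adjoining double bonds, one between C3 and C4 and one between C4 and the oxygen. C3-C4 drops to a single bond. The carbon-oxygen double bond stands unchanged in the drawing. In the alkyne, C7-C6 drops to a double bond. Does any atom leave, or any hydrogen move? You can count them: every atom of both molecules is present in the product, and each hydrogen stays on its carbon. The ethyl groups take part in none of the bond changes.

What is new in `CC[C:3]1(CC)[CH:6]=[CH:7][C:4]1=O`? You now have a four-membered ring of C3, C4, C7 and C6. C3 bears four carbon neighbours, C4 is a ring carbonyl carbon, and C6 and C7 share the ring's double bond.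

Electronic energies in the gas phase, barriers from the separated molecules; both levels on geometries from B3LYP-D3(BJ)/def2-SVP. This step's barrier reads 30.0 kcal/mol at B3LYP/def2-SVP and 24.6 kcal/mol at B3LYP-D3(BJ)/def2-SVP, a move by -5.4 kcal/mol. Among the 51 steps of its class computed alike the median move is -6.5 kcal/mol; between -8.1 kcal/mol and -4.7 kcal/mol lie eight of ten: this step lies inside that span. In eight of ten or more of these steps the class's median, added to the barrier at B3LYP/def2-SVP, gave the barrier at B3LYP-D3(BJ)/def2-SVP to within 1.8 kcal/mol: on a next step of the class computed alike allow for that much. On this step itself 30.0 kcal/mol with the median added gives 23.5 kcal/mol, 1.1 kcal/mol from the 24.6 kcal/mol at B3LYP-D3(BJ)/def2-SVP: within that allowance; with nothing added the two barriers lie 5.4 kcal/mol apart; this step is itself among the 51 steps counted.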